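The forecaster could see the two molecules, the product, and the bonds that change. It could see no energy, no optimised length and no bond order. The reaction is `O=[C:1]=[O:4].C=[CH:3][NH2:9]>>C=[CH:3][O:4][C:1](=O)[NH2:9]`, and partner A is `O=[C:1]=[O:4]`, which bears C1 and O4, and partner B is `C=[CH:3][NH2:9]`, which bears C3 and N9.

What do the drawn structures demand? N9 is bonded to C3 at the start and to C1 at the end. O4 is bonded to C1 throughout and to C3 at the end. C1-N9 forms, C3-O4 forms, N9-C3 breaks. The reacting atoms C1, N9, C3 and O4 close a ring of four atoms at the transition state.

How high did the forecaster think the barrier would be? The forecaster reasoned that a ring this small should force the angles at N9 and at C3 away from their usual values, and that partner A would have to bend. It expected the cleavage of a bond between nitrogen and a vinyl carbon to be costly. The forecaster thought that the lone pair on N9 attacking C1 would be the main electronic help. From this it expected a very high barrier.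

What lengths did it picture? The forecaster reasoned that the lone pair on nitrogen should add readily to C1, so that the new bond would be fairly advanced at the saddle point. It expected the breaking bond to be stretched but not severed, since the bond from oxygen to C3 should develop before nitrogen could leave.

Where on the path did it place the saddle point? The forecaster judged that the reaction should run moderately toward the product in energy, and that the transition state would therefore be central.

Now the calculation, beginning with geometry. The saddle point is marked by a single imaginary frequency of 732i cm-1. For the new bond to nitrogen, the optimised structure has a C1-N9 distance of 1.51 Å at the transition state, against a C1-N9 distance of 1.37 Å at the product end of the path. On this length, the blind forecast of 1.75 Å for C1-N9 at the transition state is 0.24 Å longer than the calculated value.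

The next question is the bond that breaks. It starts with an N9-C3 distance of 1.39 Å at the reactant end of the path, and the saddle point shows an N9-C3 distance of 1.79 Å at the transition state. The forecast of 2.05 Å for N9-C3 is 0.26 Å longer than the calculated value. The third bond, from oxygen to the vinyl carbon, comes with a C3-O4 distance of 1.75 Å.

Which bonds carry the motion over the saddle point? In the calculation, N9-C3 makes up 50% of the stretching of the three forming and breaking bonds in the imaginary mode, C3-O4 makes up 44% of the stretching of the three forming and breaking bonds in the imaginary mode, and C1-N9 makes up 6% of the stretching of the three forming and breaking bonds in the imaginary mode.

How does charge move between the partners? The frontier orbitals come into it here: the gap from the HOMO of partner A to the LUMO of partner B at B3LYP-D3(BJ)/def2-SVP, 11.3 eV, is larger than the gap from the HOMO of partner B to the LUMO of partner A at B3LYP-D3(BJ)/def2-SVP, 6.4 eV. A word on definitions: the bond orders are of Wiberg's kind, in the IAO basis and the charges are IAO charges, at B3LYP-D3(BJ)/def2-SVP. At the saddle point partner B has given up 0.27 e of charge at the transition state.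

How high is the climb? For the convention, what follows is electronic energy at M06-2X/def2-TZVP on geometries from B3LYP-D3(BJ)/def2-SVP in the gas phase wherever nothing else is named, with each barrier counted from the separated molecules. One estimate is a barrier in electronic energy above the separated molecules at B3LYP-D3(BJ)/def2-SVP in the gas phase that comes to 66.0 kcal/mol. A second functional yields a barrier in electronic energy above the separated molecules at ωB97M-V/def2-TZVP//B3LYP-D3(BJ)/def2-SVP in the gas phase that comes to 67.5 kcal/mol. The reference value is a barrier in electronic energy above the separated molecules at M06-2X/def2-TZVP//B3LYP-D3(BJ)/def2-SVP in the gas phase that comes to 69.0 kcal/mol. As to the height, the blind forecast of 65.0 kcal/mol for the barrier in electronic energy above the separated molecules at M06-2X/def2-TZVP//B3LYP-D3(BJ)/def2-SVP in the gas phase lies 4.0 kcal/mol under the calculated value.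

How far have the bonds come at that point? Bond by bond, C1-N9 has made 70% of its change in bond order at the transition state, C3-O4 has made 51% of its change in bond order, and N9-C3 has made 50% of its change in bond order. The bond inside partner A that stays in the ring has a C1-O4 bond order of 1.29. Over the whole set, the three forming and breaking bonds have made 57% of their change in bond order on average, and the analysis assigns a synchronicity of 0.89 at the transition state. Regarding the course of the path, along the path the bonds change in one stage. Concerning the place of the saddle point, the blind forecast that the transition state would be central holds: the transition state is central.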